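The five-membered ring of `COC(=O)[C:6]1=[C:3](C(F)(F)F)[N:7](C)[C:1](=[O:5])[C:4]1=O` holds N7, C1, C4, C6 and C3. N7 carries a methyl group, C3 a trifluoromethyl group and C6 an ester group. C1 and C4 are neighbouring carbonyl carbons, and C1 also stands next to N7, so the ring has an amide link at that carbon. The whole step is written `COC(=O)[C:6]1=[C:3](C(F)(F)F)[N:7](C)[C:1](=[O:5])[C:4]1=O>>COC(=O)[C:6](/[C:3](C(F)(F)F)=[N:7]/C)=[C:4]=O.[C-:1]#[O+:5]`. As drawn, from left to right, this step is a loss of carbon monoxide from a pyrrole-2,3-dione to an imidoylketene. Two bonds break, N7-C1 and C1-C4, and C1 departs with O5 as carbon monoxide. In the open chain N7-C3 rises to a double bond, C4-C6 rises to a double bond and C6-C3 drops to a single bond, while in the carbon monoxide C1-O5 rises to a triple bond.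

From these structures one would expect the two breaking bonds to behave differently. The forecaster reasoned that C1-C4 should be intrinsically weak because it joins two carbonyl carbons. It reasoned that the lone pair of N7 should strengthen N7-C1 as an amide bond. C1-C4 was therefore expected to stretch first, and N7-C1 would release only in a later phase. The forecaster pictured a path in two stages passing through one transition state. The forecaster argued that a strong amide bond would have to be sacrificed to reach a costly ketene and free carbon monoxide. It concluded that the transition state should come late, and the same costs should fix the barrier.

Here the level is B3LYP-D3(BJ)/def2-SVP in the gas phase, energies are told in electronic energy and a barrier is measured from the minimum at the reactant end of the path, save where something else is named. The charges are IAO charges and the bond orders are of Wiberg's kind, in the IAO basis. For the bonds at C1, N7-C1 and C1-C4, at 25% of the stretch of the path in which the bonds change, the electronic energy at B3LYP-D3(BJ)/def2-SVP in the gas phase is 30.5 kcal/mol above the minimum at the reactant end of the path, with N7-C1 at 1.72 Å (bond order 0.70), C1-C4 at 1.82 Å (0.68). Where does the transition state lie? The transition state comes at 54% of the stretch of the path in which the bonds change. The blind forecast that the transition state would be late holds: judged by how far the bond changes have come at the transition state, 70% on average (under 40% early, over 60% late), the transition state is late; the per cent of the stretch says where it lies on the way, which is another measure. The climb comes to a barrier of 41.1 kcal/mol at ωB97M-V/def2-TZVP//B3LYP-D3(BJ)/def2-SVP in the gas phase, in electronic energy, above the minimum at the reactant end of the path, beside a barrier of 43.3 kcal/mol at B3LYP-D3(BJ)/def2-SVP in the gas phase, in electronic energy, above the minimum at the reactant end of the path. The blind forecast of 38.0 kcal/mol for the barrier in electronic energy above the minimum at the reactant end of the path at B3LYP-D3(BJ)/def2-SVP in the gas phase lies 5.3 kcal/mol under the calculated value. How many stages does the path run through? The blind forecast that the path would run in two stages does not hold: the path runs in one stage. Do N7-C1 and C1-C4 change together or one after the other? The forecast that C1-C4 would change before N7-C1 along the path stays open: the calculation does not settle it. At C1 again, at 98% of the stretch of the path in which the bonds change, the electronic energy at B3LYP-D3(BJ)/def2-SVP in the gas phase is 38.0 kcal/mol above the minimum at the reactant end of the path, with N7-C1 at 2.50 Å (bond order 0.10), C1-C4 at 2.69 Å (0.04). At 98% of that stretch the path is not yet at its end: the energy there lies 6.7 kcal/mol above the minimum at the product end of the path. The calculation finds a 31.3 kcal/mol reaction energy at B3LYP-D3(BJ)/def2-SVP in the gas phase, in electronic energy, between the minima at the two ends of the path. On the same geometries the more reliable ωB97M-V/def2-TZVP gives this step a reaction energy of +22.3 kcal/mol.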